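`CC(=O)O[C@:5]1(C)[CH2:7][CH:8]=[N:2]1>>CC(=O)O/[C:5](C)=[N:2]/[CH:8]=[CH2:7]`

`Cc1ccc([C@@:5]2(C)[CH2:7][CH:8]=[N:2]2)cc1>>Cc1ccc(/[C:5](C)=[N:2]/[CH:8]=[CH2:7])cc1`

The two reactions drawn here belong to one class: read from left to right, each is a four-electron ring opening of a 1-azetine.

The two structures differ at one position: C5 carries an acetoxy group in the acetoxy member and a 4-methylphenyl group in the 4-methylphenyl member. All else is common to both reactants. Each reactant is a four-membered ring of one nitrogen and three carbons. Around the ring run N2, C5, C7 and C8, with a double bond between C8 and N2. C5 is the saturated ring carbon bonded to nitrogen; beside its two ring bonds it holds a methyl group and the varied group. C7 is a methylene carbon, and C8 bears one hydrogen. In both reactions C7-C5 breaks, no bond forms, and the ring opens at that point. As drawn, C7-C8 rises to a double bond, N2-C5 rises to a double bond, and C8-N2 drops to a single bond. The varied group stands directly on C5, one of the two atoms of the breaking bond. The acetoxy group is joined to C5 through an oxygen atom, the 4-methylphenyl group through a ring carbon. Each product is an open chain running C7, C8, N2, C5, with a terminal methylene at C7 and the methyl and varied groups on C5.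

One set of geometries, from B3LYP-D3(BJ)/def2-SVP, serves both levels; either member's barrier starts from the reactant at its lowest located minimum; at 1.0 kcal/mol or less a gap counts as too close to call; the kind of energy and the medium stay the same throughout: electronic energy, in the gas phase.

The acetoxy member comes to a barrier of 28.8 kcal/mol at B3LYP-D3(BJ)/def2-SVP, the 4-methylphenyl member to one of 30.0 kcal/mol; the gap is 1.2 kcal/mol, and the lower barrier is the acetoxy member's.

At B3LYP-D3(BJ)/def2-TZVP the barrier is 28.5 kcal/mol for the acetoxy member and 28.5 kcal/mol for the 4-methylphenyl member; no gap shows to the tenth: too close to call.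

Between B3LYP-D3(BJ)/def2-SVP and B3LYP-D3(BJ)/def2-TZVP the two barriers move by -0.3 kcal/mol (the acetoxy member) and -1.5 kcal/mol (the 4-methylphenyl member); taken as the 4-methylphenyl member's barrier less the acetoxy member's, the gap is +1.2 kcal/mol at B3LYP-D3(BJ)/def2-SVP and 0.0 kcal/mol at B3LYP-D3(BJ)/def2-TZVP, a move of 1.2 kcal/mol.

Among 399 counted pairs that 336 reactions of the class form, the same change of level moves a barrier by 1.3 kcal/mol in the median and a pair's gap by 0.3 kcal/mol, sizes without sign; eight of ten gaps move by 1.0 kcal/mol or less; among the 266 pairs with a called gap at B3LYP-D3(BJ)/def2-SVP the order is the same at B3LYP-D3(BJ)/def2-TZVP for 243, the other way round for none and too close to call for 23; this pair is among those counted.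

With a further pair of the class in view, the gap at B3LYP-D3(BJ)/def2-TZVP is usually found within 1.0 kcal/mol of the gap at B3LYP-D3(BJ)/def2-SVP; a single barrier is another matter: its median move, 1.3 kcal/mol, is at least twice the gap's, 0.3 kcal/mol; the 1.0 kcal/mol comes from the spread of the gaps' moves and holds nothing of the error of either level.

For this pair the gap's move is 1.2 kcal/mol: beyond the 1.0 kcal/mol of eight in ten; and the order that is called at B3LYP-D3(BJ)/def2-SVP cannot be called at B3LYP-D3(BJ)/def2-TZVP.

How often such an estimate holds was counted on some computed cases of the class; for further cases it may hold less often.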